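Student: What does the barrier of this step come to in the two calculations, and what margin belongs on a next step of its class?

Tutor: Begin with the groups on the drawing: `C=[C:3](O)[O:1][CH2:6][NH:8]C(N)=O>>[O:1]=[CH2:6].C=[C:3](O)[NH:8]C(N)=O`. The steps classed with this one are steps that start from one molecule, taken from two public data sets and computed anew; they share one pattern of bonds with it: a carbon-nitrogen bond forms, a carbon-nitrogen bond breaks, a carbon-oxygen bond breaks and a carbon-oxygen single bond becomes a double bond. Of a structure only the changing bonds, and which of them have an atom in common, decide on membership; 10 non-hydrogen atoms is the largest member's size.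

The reactant `C=[C:3](O)[O:1][CH2:6][NH:8]C(N)=O` is an open chain. C3 is one carbon of a carbon-carbon double bond, and the other carbon of that bond is a methylene end. C3 also bears a hydroxyl group and O1. O1 has two carbon neighbours, C3 and C6. C6 is a methylene carbon with two hydrogens, set between O1 and N8. N8 carries one hydrogen and the carbonyl carbon of a urea group, which ends in an amino group. Along the chain, C3, O1, C6 and N8 lie in a row, and N8 and C3 stand three bonds apart.

Two bonds break: C3-O1 is lost and C6-N8 breaks. One bond forms: N8-C3 is the new bond. C6-O1 rises to a double bond. At the saddle point the reacting atoms C3, O1, C6 and N8 form a ring of four atoms. The step ends in two molecules: formaldehyde, `C=O`, and `C=[C:3](O)[NH:8]C(N)=O`, where C3 bears N8 as its new neighbour.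

Geometries from B3LYP-D3(BJ)/def2-SVP; on them electronic energies in the gas phase, barriers from the minimum at the reactant end of the path. From B3LYP/def2-SVP to B3LYP-D3(BJ)/def2-SVP this step's barrier goes from 64.4 kcal/mol to 62.1 kcal/mol: by -2.3 kcal/mol. Its class, 128 steps computed alike, has a median of -0.9 kcal/mol for that change, with eight of ten from -2.0 kcal/mol to -0.4 kcal/mol: this step lies under the lower end of that span. The class's median move, -0.9 kcal/mol, is smaller than the allowance, so it is the allowance that counts; for a next step computed alike expect the barrier at B3LYP-D3(BJ)/def2-SVP within 1.1 kcal/mol of its barrier at B3LYP/def2-SVP plus the class's median: in the class itself that held for eight of ten or more of the steps. If nothing is added, this step's barrier at B3LYP/def2-SVP is 2.3 kcal/mol off the one at B3LYP-D3(BJ)/def2-SVP; the class's median added gives a sum of 63.5 kcal/mol, 1.4 kcal/mol away: outside the allowance. This step is itself among the 128 steps counted.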